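Which bonds have to be made, and which broken, in `Cl/[CH:9]=[CH:5]/[CH:7]=[CH2:6].N#C[C:8](C#N)=[CH2:1]>>N#C[C:8]1(C#N)[CH2:6][CH:7]=[CH:5][C@@H:9](Cl)[CH2:1]1`? Two bonds form, C6-C8 and C9-C1. No bond is drawn as breaking outright. C8-C1 drops to a single bond, C5-C9 drops to a single bond, C6-C7 drops to a single bond, and C7-C5 rises to a double bond. Both cyano groups stay on C8, and the chlorine stays on C9. The step drawn here, read from left to right, is a Diels-Alder reaction.

At the saddle point the reacting atoms form a ring of six atoms. That saddle point and the minima on both sides were optimised at B3LYP-D3(BJ)/def2-SVP, and every other level here is a single point on those structures. Three things have to be known. How high is the barrier? How much energy does the step release? How far do these numbers differ from level to level?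

The level is B3LYP-D3(BJ)/def2-SVP in the gas phase, the energies are given in electronic energy and a barrier is counted from the separated molecules, unless something else is named. The calculation arrives at a barrier of 9.2 kcal/mol in electronic energy above the separated molecules at B3LYP-D3(BJ)/def2-SVP in the gas phase. For the whole step it has a reaction energy of -43.0 kcal/mol in electronic energy between the separate, relaxed molecules of the two sides at B3LYP-D3(BJ)/def2-SVP in the gas phase.

What if the dispersion term is taken away and the basis set is kept? That single point comes to a barrier of 19.1 kcal/mol in electronic energy above the separated molecules at B3LYP/def2-SVP//B3LYP-D3(BJ)/def2-SVP in the gas phase. Its energy for the whole step is a reaction energy of -33.7 kcal/mol in electronic energy between the separate, relaxed molecules of the two sides at B3LYP/def2-SVP//B3LYP-D3(BJ)/def2-SVP in the gas phase. And what is the dispersion term itself worth at the saddle point? At B3LYP-D3(BJ)/def2-SVP, in electronic energy, the D3(BJ) dispersion term lowers the barrier, counted from the separated molecules, by 9.9 kcal/mol.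

Now swap the basis set and nothing else. This single point yields a barrier of 18.6 kcal/mol in electronic energy above the separated molecules at B3LYP/6-31G(d)//B3LYP-D3(BJ)/def2-SVP in the gas phase. The step as a whole has a reaction energy of -34.1 kcal/mol in electronic energy between the separate, relaxed molecules of the two sides at B3LYP/6-31G(d)//B3LYP-D3(BJ)/def2-SVP in the gas phase. In electronic energy in the gas phase, the change from B3LYP-D3(BJ)/def2-SVP to B3LYP/6-31G(d)//B3LYP-D3(BJ)/def2-SVP raises the barrier, counted from the separated molecules, by 9.4 kcal/mol.

What does a second functional give on that basis set? Its single point stands at a barrier of 12.0 kcal/mol in electronic energy above the separated molecules at M06-2X/6-31G(d)//B3LYP-D3(BJ)/def2-SVP in the gas phase. For the whole step there is a reaction energy of -49.7 kcal/mol in electronic energy between the separate, relaxed molecules of the two sides at M06-2X/6-31G(d)//B3LYP-D3(BJ)/def2-SVP in the gas phase. In electronic energy in the gas phase, the change from B3LYP-D3(BJ)/def2-SVP to M06-2X/6-31G(d)//B3LYP-D3(BJ)/def2-SVP raises the barrier, counted from the separated molecules, by 2.8 kcal/mol.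

What remains if that functional is kept and the basis set is swapped? The answer is a barrier of 14.9 kcal/mol in electronic energy above the separated molecules at M06-2X/def2-TZVP//B3LYP-D3(BJ)/def2-SVP in the gas phase. Beside it stands a reaction energy of -43.9 kcal/mol in electronic energy between the separate, relaxed molecules of the two sides at M06-2X/def2-TZVP//B3LYP-D3(BJ)/def2-SVP in the gas phase. In electronic energy in the gas phase, the change from B3LYP-D3(BJ)/def2-SVP to M06-2X/def2-TZVP//B3LYP-D3(BJ)/def2-SVP raises the barrier, counted from the separated molecules, by 5.7 kcal/mol.

One functional is still open, on the basis set of the optimisation. Its single point comes out at a barrier of 13.3 kcal/mol in electronic energy above the separated molecules at ωB97X-D/def2-SVP//B3LYP-D3(BJ)/def2-SVP in the gas phase. The whole step has a reaction energy of -50.6 kcal/mol in electronic energy between the separate, relaxed molecules of the two sides at ωB97X-D/def2-SVP//B3LYP-D3(BJ)/def2-SVP in the gas phase. In electronic energy in the gas phase, the change from B3LYP-D3(BJ)/def2-SVP to ωB97X-D/def2-SVP//B3LYP-D3(BJ)/def2-SVP raises the barrier, counted from the separated molecules, by 4.1 kcal/mol.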